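`Cl[C:6]([CH:9]=[CH2:8])=[CH2:5].CC/[CH:7]=[CH:3]/C=O`

Ring of reacting atoms at the saddle point: six atoms, C8, C9, C6, C5, C7, C3, closed in an exo arrangement, with the aldehyde's carbonyl group s-cis to the reacting C3-C7 double bond. The whole step is `Cl[C:6]([CH:9]=[CH2:8])=[CH2:5].CC/[CH:7]=[CH:3]/C=O>>CC[C@H:7]1[CH2:5][C:6](Cl)=[CH:9][CH2:8][C@@H:3]1C=O`.

Reading the drawn structures. The diene is `Cl[C:6]([CH:9]=[CH2:8])=[CH2:5]`, with chlorine on C6 and two methylene ends, C8 and C5. The other molecule is `CC/[CH:7]=[CH:3]/C=O`; C7 carries the ethyl group and C3 carries the aldehyde group. Two bonds form: C8-C3 forms, and C5-C7 forms. Inside the diene, C9-C6 rises to a double bond, while C8-C9 drops to a single bond and C6-C5 drops to a single bond. In the enal, C3-C7 drops to a single bond. The product `CC[C@H]1CC(Cl)=CC[C@@H]1C=O` is a cyclohexene that keeps chlorine on its double bond, with the ethyl and aldehyde groups on neighbouring ring carbons.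

Note to self on how the numbers were made: the saddle point and the minima on both sides were optimised at B3LYP-D3(BJ)/def2-SVP, and every other level is a single point on those geometries. Convention for these notes: unless something else is named, an energy here is an electronic energy at B3LYP-D3(BJ)/def2-SVP in the gas phase, and a barrier is counted from the separated molecules.

Open questions. How high is the barrier at the geometry's own level? What does each other level give for this same saddle point? By how much does each differ from the geometry's own level, and which way?

Barriers. For the geometry's own level the calculation gives an 11.3 kcal/mol barrier in electronic energy above the separated molecules at B3LYP-D3(BJ)/def2-SVP in the gas phase. The next entry is a 20.8 kcal/mol barrier in electronic energy above the separated molecules at B3LYP/6-31G(d)//B3LYP-D3(BJ)/def2-SVP in the gas phase. Then comes a 15.5 kcal/mol barrier in electronic energy above the separated molecules at B3LYP-D3(BJ)/def2-TZVP//B3LYP-D3(BJ)/def2-SVP in the gas phase. Changing the functional's name in the list, I have a 9.5 kcal/mol barrier in electronic energy above the separated molecules at PBE0-D3(BJ)/def2-SVP//B3LYP-D3(BJ)/def2-SVP in the gas phase. After that stands a 17.6 kcal/mol barrier in electronic energy above the separated molecules at M06-2X/def2-TZVP//B3LYP-D3(BJ)/def2-SVP in the gas phase. The list of barriers closes with a 19.0 kcal/mol barrier in electronic energy above the separated molecules at ωB97X-D/def2-TZVP//B3LYP-D3(BJ)/def2-SVP in the gas phase.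

Reaction energies, same order. The computed value to start from is a reaction energy of -42.2 kcal/mol in electronic energy between the separate, relaxed molecules of the two sides at B3LYP-D3(BJ)/def2-SVP in the gas phase. Next is a reaction energy of -32.5 kcal/mol in electronic energy between the separate, relaxed molecules of the two sides at B3LYP/6-31G(d)//B3LYP-D3(BJ)/def2-SVP in the gas phase. Then a reaction energy of -34.1 kcal/mol in electronic energy between the separate, relaxed molecules of the two sides at B3LYP-D3(BJ)/def2-TZVP//B3LYP-D3(BJ)/def2-SVP in the gas phase is found. The following entry is a reaction energy of -52.5 kcal/mol in electronic energy between the separate, relaxed molecules of the two sides at PBE0-D3(BJ)/def2-SVP//B3LYP-D3(BJ)/def2-SVP in the gas phase. Then there is a reaction energy of -41.4 kcal/mol in electronic energy between the separate, relaxed molecules of the two sides at M06-2X/def2-TZVP//B3LYP-D3(BJ)/def2-SVP in the gas phase. The remaining one is a reaction energy of -43.0 kcal/mol in electronic energy between the separate, relaxed molecules of the two sides at ωB97X-D/def2-TZVP//B3LYP-D3(BJ)/def2-SVP in the gas phase.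

Shifts of the barrier, same order again. Set against B3LYP-D3(BJ)/def2-SVP, B3LYP/6-31G(d)//B3LYP-D3(BJ)/def2-SVP raises the barrier, counted from the separated molecules, by 9.6 kcal/mol, both in electronic energy in the gas phase. Set against B3LYP-D3(BJ)/def2-SVP, B3LYP-D3(BJ)/def2-TZVP//B3LYP-D3(BJ)/def2-SVP raises the barrier, counted from the separated molecules, by 4.3 kcal/mol, both in electronic energy in the gas phase. Set against B3LYP-D3(BJ)/def2-SVP, PBE0-D3(BJ)/def2-SVP//B3LYP-D3(BJ)/def2-SVP lowers the barrier, counted from the separated molecules, by 1.8 kcal/mol, both in electronic energy in the gas phase. Set against B3LYP-D3(BJ)/def2-SVP, M06-2X/def2-TZVP//B3LYP-D3(BJ)/def2-SVP raises the barrier, counted from the separated molecules, by 6.3 kcal/mol, both in electronic energy in the gas phase. Set against B3LYP-D3(BJ)/def2-SVP, ωB97X-D/def2-TZVP//B3LYP-D3(BJ)/def2-SVP raises the barrier, counted from the separated molecules, by 7.7 kcal/mol, both in electronic energy in the gas phase.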